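`CC[S:5]([CH2:7][CH3:8])=[N:1]C(=O)c1cccc(Cl)c1`

One bond has to be made, H8-N1, and two have to be broken, H8-C8 and C7-S5, in the step `CC[S:5]([CH2:7][CH3:8])=[N:1]C(=O)c1cccc(Cl)c1>>[CH2:8]=[CH2:7].CC[S:5][NH:1]C(=O)c1cccc(Cl)c1`.

The step drawn here, read from left to right, is a syn elimination of a sulfilimine over five centres, the nitrogen taking the beta hydrogen, giving an alkene and a sulfenamide.

What is the one molecule on the left? It is a sulfilimine in which the sulfur atom S5 carries two ethyl groups and a double bond to the nitrogen atom N1. The ethyl group that reacts is made of C7 and C8: C7 is its methylene carbon, bound to S5, and C8 is its methyl carbon, which bears H8.

What else sits at the reacting atoms? H8 is one of three hydrogens on C8, and C7 carries two hydrogens, so neither carbon has a substituent other than hydrogen. N1 carries an acyl group, a carbonyl joined to a benzene ring that has a chlorine atom meta to that carbonyl.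

What are the two molecules on the right? One is ethene, built from C7 and C8 with four hydrogens between them. The other is the sulfenamide, in which S5 has two neighbours where it had three, and N1 has three neighbours where it had two, H8 being the new one.

What becomes of the bonds whose atoms stay joined? C8-C7 rises to a double bond. The sulfur-nitrogen bond is drawn double in the sulfilimine and single in the sulfenamide.

The class is one in which one molecule becomes two; energies, geometries and harmonic frequencies alike come from B3LYP-D3(BJ)/def2-SVP, gas phase; for both reaction energies the reactant side's energy is taken off the product side's: a difference between the separate, relaxed molecules of the two sides.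

This step has an electronic reaction energy of 2.5 kcal/mol; with zero-point energy it stands at -0.1 kcal/mol: a correction of -2.6 kcal/mol.

Zero-point energy is what vibrations hold even at absolute zero, and the correction is its change from the reactant side to the product side; two molecules made from one have fewer vibrations together than the one had.

Leaving the class aside and counting all 8,900 computed steps in which one molecule becomes two, none larger than 27 non-hydrogen atoms, the median of the corrections is -3.7 kcal/mol and four in five fall between -5.0 kcal/mol and -2.4 kcal/mol; so the rule by the count of molecules reads, for a step of no known class: its electronic reaction energy less 3.7 kcal/mol, with 1.3 kcal/mol as the margin.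

For the 95 steps counted in this class alone the correction has a median of -2.6 kcal/mol and spans -3.0 kcal/mol to -2.3 kcal/mol in four cases of five; this step lies inside that range.

The class's rule gives a further step's reaction energy with zero-point energy as its electronic reaction energy less 2.6 kcal/mol, and its margin is 0.4 kcal/mol (how far that range reaches from its median: at least four in five of the counted steps stay within that margin); a margin here is on the correction alone, not on the reaction energy's own accuracy.

For this step the count of molecules alone leads to -1.2 kcal/mol, the calculation to -0.1 kcal/mol: a gap of 1.1 kcal/mol, inside the count's margin of 1.3 kcal/mol.

With the class's median, 2.5 kcal/mol less 2.6 kcal/mol, the estimate for this step, -0.1 kcal/mol, meets the computed value to the tenth; the nearer estimate is the class's. This step's electronic reaction energy is better taken from ωB97M-V/def2-TZVP, which on the same geometries gives +6.5 kcal/mol. With zero-point energy that makes +3.9 kcal/mol, which is uphill, not downhill.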